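The ring in which the bonds change has five atoms at the saddle point of `CC(C)(C)[N:6]=[N+:4]=[N-:7].CO/[CH:2]=[CH:3]/C>>CO[C@@H:2]1[N:6](C(C)(C)C)[N:4]=[N:7][C@H:3]1C`: N6, N4 and N7 from the azide, C2 and C3 from the alkene. In the drawn reactants N6 carries the tert-butyl group and stands at one end of the three-nitrogen chain, N7 stands at the other end, and N4 lies between them. C2 bears the methoxy group, C3 bears the methyl group, and a double bond joins the two carbons. Across the arrow N6 is bonded to C2 and N7 to C3, so N6-C2 and N7-C3 are the two new bonds. N6-N4 drops to a single bond, and so does C2-C3. The step drawn here, read from left to right, is a 1,3-dipolar cycloaddition of an azide to an alkene.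

The saddle point and the minima on both sides were optimised at B3LYP-D3(BJ)/def2-SVP, and every other level here is a single point on those structures. How high is the barrier at the level of the geometry? What does each single point give for that barrier, and what for the reaction energy? How far does each barrier stand from the value at the level of the geometry? Unless the sentence names something else, read every energy as electronic energy at B3LYP-D3(BJ)/def2-SVP in the gas phase and every barrier as measured from the separated molecules. The level of the geometry gives the step a 14.0 kcal/mol barrier at B3LYP-D3(BJ)/def2-SVP in the gas phase, in electronic energy, above the separated molecules. The first single point gives a 21.4 kcal/mol barrier at B3LYP/6-31G(d)//B3LYP-D3(BJ)/def2-SVP in the gas phase, in electronic energy, above the separated molecules. The second gives an 18.6 kcal/mol barrier at B3LYP-D3(BJ)/def2-TZVP//B3LYP-D3(BJ)/def2-SVP in the gas phase, in electronic energy, above the separated molecules. With the third comes a 17.9 kcal/mol barrier at M06-2X/6-31G(d)//B3LYP-D3(BJ)/def2-SVP in the gas phase, in electronic energy, above the separated molecules. The fourth gives a 19.8 kcal/mol barrier at M06-2X/6-311+G(d,p)//B3LYP-D3(BJ)/def2-SVP in the gas phase, in electronic energy, above the separated molecules.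

Now the reaction energies, in the same order of levels. For the level of the geometry the calculation has a -27.7 kcal/mol reaction energy at B3LYP-D3(BJ)/def2-SVP in the gas phase, in electronic energy, between the separate, relaxed molecules of the two sides. The first single point gives a -20.1 kcal/mol reaction energy at B3LYP/6-31G(d)//B3LYP-D3(BJ)/def2-SVP in the gas phase, in electronic energy, between the separate, relaxed molecules of the two sides. The second gives a -20.5 kcal/mol reaction energy at B3LYP-D3(BJ)/def2-TZVP//B3LYP-D3(BJ)/def2-SVP in the gas phase, in electronic energy, between the separate, relaxed molecules of the two sides. With the third comes a -35.7 kcal/mol reaction energy at M06-2X/6-31G(d)//B3LYP-D3(BJ)/def2-SVP in the gas phase, in electronic energy, between the separate, relaxed molecules of the two sides. The fourth gives a -32.2 kcal/mol reaction energy at M06-2X/6-311+G(d,p)//B3LYP-D3(BJ)/def2-SVP in the gas phase, in electronic energy, between the separate, relaxed molecules of the two sides.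

The barriers can now be set against the level of the geometry, one single point at a time. For the first, going from B3LYP-D3(BJ)/def2-SVP to B3LYP/6-31G(d)//B3LYP-D3(BJ)/def2-SVP, in electronic energy in the gas phase, raises the barrier, counted from the separated molecules, by 7.4 kcal/mol. For the second, going from B3LYP-D3(BJ)/def2-SVP to B3LYP-D3(BJ)/def2-TZVP//B3LYP-D3(BJ)/def2-SVP, in electronic energy in the gas phase, raises the barrier, counted from the separated molecules, by 4.6 kcal/mol. For the third, going from B3LYP-D3(BJ)/def2-SVP to M06-2X/6-31G(d)//B3LYP-D3(BJ)/def2-SVP, in electronic energy in the gas phase, raises the barrier, counted from the separated molecules, by 3.9 kcal/mol. For the fourth, going from B3LYP-D3(BJ)/def2-SVP to M06-2X/6-311+G(d,p)//B3LYP-D3(BJ)/def2-SVP, in electronic energy in the gas phase, raises the barrier, counted from the separated molecules, by 5.8 kcal/mol.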